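How high is the barrier when this nitrile oxide adds across the double bond of this cyclopropene, and which bonds change on the way?

Let us begin with the ring of atoms in which the bonds change, and for that we need the reaction in front of us: `C1CC1[C:1]#[N+:3][O-:7].C[C:4]1=[CH:8]C1>>C[C@:4]12C[C@H:8]1[C:1](C1CC1)=[N:3][O:7]2`. At the saddle point the reacting atoms form a ring of five atoms: C1, N3 and O7 from the nitrile oxide `[O-][N+]#CC1CC1`, C4 and C8 from the cyclopropene `CC1=CC1`.

Walk round that ring with the drawn structures in hand. In the nitrile oxide, C1 carries the cyclopropyl group and a triple bond to N3. N3 bears the formal positive charge and is joined to O7, which bears the formal negative one. The chain of three atoms therefore ends in a carbon on one side and an oxygen on the other. In the cyclopropene, C4 carries the methyl group, C8 carries a hydrogen, and the two share the double bond. The remaining ring atom is a methylene carbon joined to both.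

Now read across to the product `C[C@:4]12C[C@H:8]1[C:1](C1CC1)=[N:3][O:7]2`. C1 is joined to C8, and O7 is joined to C4. The carbon with the hydrogen has thus taken the carbon end of the chain, and the carbon with the methyl group has taken the oxygen end. C1 keeps its cyclopropyl group and is double-bonded to N3. The three-membered ring of the cyclopropene is still there, and it shares C4 and C8 with the new ring. The product carries no formal charges.

All of this is one step, with one saddle point between the complex of the two molecules and the product. How high does that saddle point stand?

Each number in a solvent rests on single points at the gas-phase geometries, in electronic energy at B3LYP-D3(BJ)/def2-SVP, and is set against the gas phase; the barrier is counted from the complex of the two partners; up to 0.5 kcal/mol counts as about the same.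

For this step the calculation gives a barrier of 12.0 kcal/mol in the gas phase.

Acetonitrile raises the barrier by 0.3 kcal/mol in the conductor-like model and raises it by 0.4 kcal/mol in SMD: both count as about the same as in the gas phase.

Toluene raises the barrier by 0.2 kcal/mol in the conductor-like model and raises it by 0.5 kcal/mol in SMD: both count as about the same as in the gas phase.

Acetonitrile and toluene leave the barrier about where the other does, 0.1 kcal/mol apart, both in the conductor-like model.

Charges are IAO charges.

The labelled atoms are C1, N3 and O7 of the nitrile oxide and C4 and C8 of the cyclopropene: C1-C8 and O7-C4 form, C1-N3 drops to a double bond and C8-C4 drops to a single bond.

Signs aside, the labelled atoms bear about as much charge at the transition state as at the reactant end of the path.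

In every 100 steps computed alike whose labelled atoms bear about as much charge, signs aside, at the transition state, acetonitrile in the conductor-like model lowers the barrier in 51, raises it in 16 and leaves it about the same in 33: this step belongs to the 33 with about the same barrier; in SMD acetonitrile leaves this step's barrier about the same.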